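`O=[C:7]=[CH:5]Br.COC[CH:3]=[O:9]`

The bonds at stake are C5-C3, C7-O9, C5-C7 and C3-O9, all four in this reaction: `O=[C:7]=[CH:5]Br.COC[CH:3]=[O:9]>>COC[C@H:3]1[C@@H:5](Br)[C:7](=O)[O:9]1`. On the left stand two small molecules, the ketene `O=C=CBr`, which is bromoketene, and the aldehyde `COCC=O`, which is methoxyacetaldehyde. On the right stands `COC[C@@H]1OC(=O)[C@@H]1Br`, one molecule built from both. As drawn, from left to right, this step is a [2+2] cycloaddition of a ketene with a carbonyl compound to a beta-lactone.

I read the partners the way I read any pair of reagents, atom by atom. Take the ketene from its bromine end. C5 carries the bromine and one hydrogen, and it is double-bonded to C7. C7 carries no hydrogen at all: it stands between C5 and the ketene oxygen, with a double bond to each. So bromine sits directly on one reacting atom, and C7 has that bromine one atom away.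

In the aldehyde, C3 is the carbonyl carbon and O9 is its oxygen. C3 carries one hydrogen and a methoxymethyl group. That group is a methylene carbon joined directly to C3, and on that methylene stands the ether oxygen with its methyl group. The ether oxygen is two bonds from C3 and takes no part in the bond changes.

Now the changes themselves. C5-C3 forms, a new bond between the bromine-bearing carbon of the ketene and the carbonyl carbon of the aldehyde. C7-O9 forms, a new bond between the central ketene carbon and the aldehyde oxygen. C5-C7 drops to a single bond, and C3-O9 drops to a single bond. Nothing leaves: every atom of the two partners ends up in the product.

The product has a four-membered ring, with three carbons and one oxygen in it. Walking round it, the order is C3, C5, C7, O9 and back to C3. The ketene oxygen stays on C7 as the carbonyl oxygen of the product. C5 keeps its bromine and hydrogen, C3 keeps its methoxymethyl group and hydrogen, and O9 carries no group of its own. The drawn product has a defined configuration at C3 and at C5, the two carbons joined by the new carbon-carbon bond.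

Counted from the complex of the two partners, the energies are electronic, at B3LYP-D3(BJ)/def2-SVP in the gas phase; how far a bond has come is measured by the share made of its change in Wiberg bond order from end to end of the path. This step's barrier is 20.3 kcal/mol and its reaction energy -29.7 kcal/mol. The saddle point has C5-C3 at 2.30 Å (bond order 0.28) and C7-O9 at 1.80 Å (bond order 0.41). There the two forming bonds have come 34% of their way on the mean; in its class, 342 steps computed alike, the median is 34% and eight of ten lie between 29% and 41%: this step lies inside that span. Of these steps the half with a reaction energy of -30.7 kcal/mol or under has its saddle points at a median of 32%, the other half at 36%: 4 points apart, the more downhill half the less far along, but step by step the tie is weak (a correlation of +0.33 between reaction energy and progress; under +0.50): in this class the two halves do not part clearly; this step is of the less downhill half. Its class beside two others computed alike, in the order of their median reaction energies; each gives that median and the median of how far the bonds have come at the saddle points: a loss of carbon dioxide from a dioxazolone to an isocyanate (the Lossen type), 65 steps: -46.0 kcal/mol, 45%; this step's class, 342 steps: -30.7 kcal/mol, 34%; an electrocyclic ring opening of a cyclobutenone to a vinylketene, 632 steps: -1.5 kcal/mol, 59%. On a next step of this step's class allow for 7 points to either side of the class's median: eight of ten or more of its steps lie within that.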